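Question: in the step `[H]/[N:9]=[CH:1]\C.O[C:4](O)=[O:3]>>C[CH:1]1[O:3][C:4](O)(O)[NH:9]1`, which bonds change between the labelled atoms, and how far is the barrier of a step of this sort corrected?

C1 of the imine `[H]/[N:9]=[CH:1]\C` bears a methyl group and a hydrogen, and N9, at the other end of its double bond, bears a hydrogen; in carbonic acid `O[C:4](O)=[O:3]`, C4 bears two hydroxyl groups beside its double bond to O3. The steps classed with this one are steps that start from two molecules, taken from a public data set and computed anew; they share one pattern of bonds with it: a carbon-nitrogen bond forms, a carbon-oxygen bond forms, a carbon-nitrogen double bond becomes a single bond and a carbon-oxygen double bond becomes a single bond. For the class it counts which bonds change and which of them share an atom, nothing else in the molecules; no member has more than 9 non-hydrogen atoms.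

In this step N9-C4 forms, a new bond between the imine nitrogen and the central carbon of the acid. C1-O3 forms as well, a new bond between the imine carbon and the oxygen of the acid's double bond. C4-O3 drops to a single bond, and C1-N9 drops to a single bond. The atoms of both molecules end in one product. At the saddle point C1, N9, C4 and O3 form a ring of four atoms. The product `C[CH:1]1[O:3][C:4](O)(O)[NH:9]1` has a new ring through C1, O3, C4 and N9, in which C4 now bears three oxygens and a nitrogen, C1 an oxygen and a nitrogen beside its methyl group and hydrogen, N9 two carbons and its hydrogen, and O3 two carbons.

One level throughout, B3LYP-D3(BJ)/def2-SVP, geometries and harmonic frequencies included; 298.15 K, ideal gases at 1 atm each; in this class two molecules meet at the saddle point; each barrier is taken from the separated molecules. Three terms lead from the electronic barrier to the free energy of activation: zero-point energy, thermal enthalpy, and minus the temperature times the entropy, each as a change. The electronic barrier of this step, 44.7 kcal/mol, becomes 56.8 kcal/mol in free energy: the correction amounts to +12.1 kcal/mol. Two molecules become one unit at the saddle point, so free motion turns into vibration: the entropy term alone comes to +12.4 kcal/mol. Four in five of 46 counted steps of the class show a correction from +12.8 kcal/mol to +15.1 kcal/mol, median +14.1 kcal/mol; this step's correction lies under that range. On a further step of the class add 14.1 kcal/mol to the electronic barrier and keep a margin of 1.3 kcal/mol: that held in at least four of five counted steps. On this step the rule predicts 58.8 kcal/mol, the calculation finds 56.8 kcal/mol, 2.0 kcal/mol away, outside the margin.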